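How close did a forecast made from the drawing alone come to the calculated barrier and to the two stretched bonds at the saddle point?

Let us take it patiently. The forecaster could see the structures, the bonds that change, the level and the medium; it could see no number of the calculation. You start from the same drawing: `c1c(Nc2[c:10]([cH:6][c:3](O)c(C(N3Cc4ccccc4C3)=O)c2)[O:2][CH2:9][CH:1]=[CH2:7])c(cc(Cl)c1)Cl>>N(C1[C:10]([C@@H:6]([C:3](O)=C(C(=O)N2Cc3ccccc3C2)C=1)[CH2:7][CH:1]=[CH2:9])=[O:2])c1ccc(Cl)cc1Cl`

In kind, the step is the Claisen rearrangement of an allyl aryl ether.

Read the reactant atom by atom. O2 sits on the ring carbon C10 and is bonded to C9, C9 is bonded to C1, and C1 carries a double bond to C7. Beside C10 lies C6, which bears a hydrogen, and beside C6 lies C3, which carries a hydroxyl group. The carbon next to C3 bears the amide group, and the carbon next to C10 bears the aryl-substituted nitrogen. In the product, C6 is a ring carbon bonded to C7 and O2 is a carbonyl oxygen. So C7-C6 forms and C9-O2 breaks. O2-C10 and C1-C9 each rise to a double bond, while C7-C1, C10-C6 and C6-C3 each drop to a single bond.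

Now the forecaster's reasoning. The forecaster reasoned that the main cost would be giving up the aromatic ring. It thought the strong new carbonyl would repay that cost only late. The forecaster argued that the hydroxyl group would donate electron density into C6 and make it more nucleophilic. It expected the amide group to withdraw electron density and to help the departing oxygen. The forecaster concluded that these effects would lower the barrier by only a little. For the geometry, the forecaster pictured a somewhat dissociative transition state. It reasoned that the breaking of C9-O2 would run ahead of the formation of C7-C6. It expected C7-C6 to be the longer of the two because the ring carbon would be reluctant to give up its aromatic ring.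

Now for the calculation.

OrbMol v2 (a neural network potential) produced the structures and energies.

The scale is gas-phase electronic energy, from the reactant-side minimum, unless said otherwise.

How high is this step? The calculation arrives at a barrier that comes to 34.3 kcal/mol. The path was followed from a single initial conformer.

The blind guess of 35.0 kcal/mol for the barrier was 0.7 kcal/mol too high.

The step as a whole has a reaction energy that comes to 1.5 kcal/mol between the two end minima.

Next, look at the saddle point itself. GFN2-xTB supplied the Wiberg bond orders. The two drawn changes show a bond order of 0.34 for C7-C6 at the saddle and a bond order of 0.36 for C9-O2. The ring bonds around C6 show a bond order of 1.23 for C10-C6 and a bond order of 1.20 for C6-C3. The remaining three show a bond order of 1.41 for O2-C10, a bond order of 1.45 for C1-C9 and a bond order of 1.48 for C7-C1.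

Lengths come last, and the ether bond is the one to open with. It shows a C9-O2 separation of 1.44 Å in the path's first minimum and a C9-O2 distance of 2.01 Å in the transition structure.

The forecast of 2.20 Å for C9-O2 came out 0.19 Å too long.

The new carbon-carbon bond shows C7-C6 of length 1.56 Å at the end of the path and a C7-C6 distance of 2.16 Å at the saddle.

The guess of 2.35 Å for C7-C6 turned out 0.19 Å too long. The potential was trained to match ωB97M-V in def2-TZVPD. The energy of the saddle point was lowered by three tenths of a kcal/mol, to match DFT on like steps.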